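`COC(=O)C[N+:7](=[CH2:4])[O-:1].FC[C:9]#[CH:8]>>COC(=O)C[N:7]1[CH2:4][C:9](CF)=[CH:8][O:1]1`

`CC[N+:7](=[CH2:4])[O-:1].FC[C:9]#[CH:8]>>CC[N:7]1[CH2:4][C:9](CF)=[CH:8][O:1]1`

As drawn, from left to right, either reaction is a 1,3-dipolar cycloaddition of a nitrone to an alkyne.

Both reactions use the same alkyne, a three-carbon chain with a terminal triple bond: C8 carries a hydrogen and C9 carries a fluoromethyl group. Both also use the same reacting part of the nitrone: a methylene carbon, C4, double-bonded to a formally positive nitrogen, N7, which also carries a formally negative oxygen, O1. Two new bonds form, C4-C9 and O1-C8, so the carbon end of the nitrone attaches to the alkyne carbon with the fluoromethyl group, and its oxygen end attaches to the alkyne carbon with the hydrogen. C4-N7 drops to a single bond, and C9-C8 drops from a triple to a double bond. The one group changed is the remaining substituent on N7. The (methoxycarbonyl)methyl member has a methylene there that carries a methyl ester, and the ethyl member has an ethyl group. N7 forms no new bond itself, and it stands directly next to C4 and O1, which do. Each product is a neutral ring of five atoms, O1, N7, C4, C9 and C8, with the varied group on its nitrogen and the fluoromethyl group on C9.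

The numbers compared are electronic energies at B3LYP-D3(BJ)/def2-SVP; a barrier means, for both members, the height above the separated molecules; no structure is optimised anew in the solvent model: the geometries are the gas-phase ones; two barriers that lie 1.0 kcal/mol or less apart count as too close to call.

In the gas phase one finds a barrier of 2.7 kcal/mol for the (methoxycarbonyl)methyl member and of 5.2 kcal/mol for the ethyl member: the (methoxycarbonyl)methyl member has the lower barrier, by 2.5 kcal/mol.

For the (methoxycarbonyl)methyl member the barrier in a conductor-like polarizable continuum model of toluene is 5.3 kcal/mol, for the ethyl member it is 7.5 kcal/mol, a gap of 2.2 kcal/mol with the (methoxycarbonyl)methyl member as the lower.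

From the gas phase to the conductor-like model of toluene the (methoxycarbonyl)methyl member's barrier moves by +2.6 kcal/mol and the ethyl member's by +2.3 kcal/mol; with its sign, as the ethyl member's barrier less the (methoxycarbonyl)methyl member's, the gap reads +2.5 kcal/mol and then +2.2 kcal/mol: a move of 0.3 kcal/mol.

Over 266 counted pairs, made of 274 reactions of this class, barriers move by 2.2 kcal/mol in the median, gaps by 0.2 kcal/mol, each taken without its sign; in eight of ten pairs the gap moves by 0.4 kcal/mol at most; counted over the 183 pairs whose gap is called in the gas phase: the same order in the conductor-like model of toluene in 173, the other order in none, too close to call in 10; this pair is one of those counted.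

Where a further pair of the class comes in, the gap in the gas phase carries over to the conductor-like model of toluene as it is, within 0.4 kcal/mol in eight cases of ten; against a gap's 0.2 kcal/mol, a barrier's own median move is 2.2 kcal/mol: twice as much or more; none of these numbers says how accurate the continuum model is.

This pair's own move of the gap, 0.3 kcal/mol, lies within the 0.4 kcal/mol that covers eight cases of ten; the pair's order holds: the (methoxycarbonyl)methyl member has the lower barrier in the gas phase and in the conductor-like model of toluene.

How often such an estimate holds was counted on some computed cases of the class; for further cases it may hold less often.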